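`C[C:6](=O)[C@@:8]1(C)[CH:4]=[CH:5][C:7](c2ccccc2F)=[CH:1]1`

Notes to self, groups on the structures to begin with. C8 is a quaternary ring carbon: it carries the acetyl group, attached through the carbonyl carbon C6, and a methyl group, and its ring neighbours are C4 and C1. C4, C5 and C1 each bear one hydrogen. C7 bears the ortho-fluorophenyl group and no hydrogen, and it stands two ring bonds from C8, through C1, and two ring bonds from C4, through C5. Drawn out, reactant to product: `C[C:6](=O)[C@@:8]1(C)[CH:4]=[CH:5][C:7](c2ccccc2F)=[CH:1]1>>C[C:6](=O)[C@@H:4]1[C:8](C)=[CH:1][C:7](c2ccccc2F)=[CH:5]1`.

As drawn, from left to right, this step is a [1,5]-sigmatropic shift of an acyl group around a cyclopentadiene ring.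

The reactant has a five-membered carbon ring with two double bonds. C4-C5 and C7-C1 are those double bonds, linked through the single bond C5-C7, and C8 is the one saturated ring carbon. One bond to the acetyl group is exchanged for another: C6-C8 breaks and C6-C4 forms. C8 and C4 are bonded to each other on both sides of the arrow, and the ring keeps its five carbons in the same sequence. In the same step, C8-C1 rises to a double bond, C5-C7 rises to a double bond, C4-C5 drops to a single bond and C7-C1 drops to a single bond. C6 stays a carbonyl carbon with its oxygen and its methyl group. No hydrogen changes place, and the fluorophenyl group stays on C7. What is new in the product `C[C:6](=O)[C@H:4]1[CH:5]=[C:7](c2ccccc2F)[CH:1]=[C:8]1C`: C4 is now the saturated ring carbon, bearing the acetyl group and its hydrogen, and the methyl-bearing C8 now has a double bond to C1.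

The geometries come from B3LYP-D3(BJ)/def2-SVP; the barriers, electronic energies in the gas phase, count from the reactant at its lowest located minimum. This step's barrier reads 19.1 kcal/mol at B3LYP-D3(BJ)/def2-SVP and 19.5 kcal/mol at B3LYP-D3(BJ)/def2-TZVP, a move by +0.4 kcal/mol. Its class, 60 steps computed alike, has a median of +0.3 kcal/mol for that change, with eight of ten from -0.4 kcal/mol to +1.1 kcal/mol: this step lies inside that span. The class's median move, +0.3 kcal/mol, is small: what counts on a next step of this class computed alike is the allowance: the barrier at B3LYP-D3(BJ)/def2-SVP with the median added came within 0.8 kcal/mol of the barrier at B3LYP-D3(BJ)/def2-TZVP in eight of ten or more of these steps. For this step the sum is 19.4 kcal/mol and the barrier at B3LYP-D3(BJ)/def2-TZVP 19.5 kcal/mol: 0.1 kcal/mol apart, within the allowance.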